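`[H]/[N:2]=[CH:7]/[CH:6]=[C:8](/C)O.O[CH3:5]`

Read as drawn, one reactant is an open chain in which N2 is doubly bonded to C7, C7 singly bonded to C6, and C6 doubly bonded to C8. N2 bears one hydrogen, C7 and C6 bear one hydrogen each, and C8 at the other end of the chain carries a methyl group and a hydroxyl group. The other reactant is methanol, whose carbon C5 bears a hydroxyl group and three hydrogens, one of them named H5. The step is written as `[H]/[N:2]=[CH:7]/[CH:6]=[C:8](/C)O.O[CH3:5]>>C[C:8](O)(/[CH:6]=[CH:7]\[NH2:2])[CH2:5]O`.

Two bonds form, N2-H5 and C8-C5, and one breaks, C5-H5. In the same step N2-C7 drops to a single bond, C6-C7 rises to a double bond and C8-C6 drops to a single bond. The methyl and hydroxyl groups stay on C8, which gains C5 as a fourth neighbour, and C5 keeps its hydroxyl group and two hydrogens. N2 now bears two hydrogens. The drawn product is an enamine with a tertiary alcohol at C8.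

The forecaster reasoned that the C5-H5 bond of the alcohol would be strong and unpolarized. It thought that N2 would be no strong base. It thought that the hydroxyl group on C8 would leave that carbon poorly suited as an electrophile toward C5. It argued, mistakenly, that no group on either reactant would lower the cost of breaking C5-H5 (the hydroxyl group on C5 does weaken that bond somewhat), so it expected a high barrier. The forecaster pictured all the changes passing through a single transition state, on a path of one stage. The forecaster reasoned that the light hydrogen should be the first thing to respond, and that N2-H5 would therefore change before C8-C5. It expected the bond between the two heavier centres to close mainly after the saddle point. The forecaster concluded that a strong bond to break and a modestly stabilized product should put the transition state late.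

Two conventions apply to the figures from here on. Unless something else is named, an energy here is an electronic energy at B3LYP-D3(BJ)/def2-SVP in the gas phase, and a barrier is counted from the complex of the two partners. By bond order is meant the Wiberg bond order in the IAO basis, by charge the IAO charge.

At the transition state the atoms N2, C7, C6, C8, C5 and H5 form a ring of six atoms. Where does this structure lie on the path? The transition state lies at 40% of the stretch of the path in which the bonds change. What there is to look at here is H5, with its bonds to C5 and N2, and the gap between C5 and C8. At 40% of the stretch of the path in which the bonds change the electronic energy at B3LYP-D3(BJ)/def2-SVP in the gas phase is 45.1 kcal/mol above the complex of the two partners, with C8-C5 at 2.55 Å (bond order 0.27), N2-H5 at 1.12 Å (0.67), C5-H5 at 1.71 Å (0.24). For the height of this saddle point the calculation gives a barrier in electronic energy above the complex of the two partners at B3LYP-D3(BJ)/def2-SVP in the gas phase that comes to 45.1 kcal/mol. Beside it stands a barrier in electronic energy above the complex of the two partners at ωB97M-V/def2-TZVP//B3LYP-D3(BJ)/def2-SVP in the gas phase that comes to 50.9 kcal/mol. The blind forecast of 45.0 kcal/mol for the barrier in electronic energy above the complex of the two partners at B3LYP-D3(BJ)/def2-SVP in the gas phase came out 0.1 kcal/mol too low, which counts as a hit.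

Within the saddle-point structure, at the transition state, N2-H5 is further along than C8-C5. On the position of this structure, the blind forecast that the transition state would be late holds: judged by how far the bond changes have come, the transition state is late.

Do the bonds change together or one after the other? Along the path N2-H5 and C5-H5 change together. N2-H5 reaches half of its change at 31% of the stretch of the path in which the bonds change, and C8-C5 reaches half of its change at 59% of that stretch. Along the path C8-C5 lags behind C5-H5. The blind forecast that N2-H5 would change before C8-C5 along the path holds: along the path N2-H5 changes before C8-C5. As to the form of the whole path, the forecast that the path would run in one stage holds: the path runs in one stage.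

Past the saddle point, the next thing to watch is the gap between C5 and C8, which the drawn product closes into a bond, and the contact of H5 with C5. At 99% of the stretch of the path in which the bonds change the electronic energy at B3LYP-D3(BJ)/def2-SVP in the gas phase is 19.3 kcal/mol above the complex of the two partners, with C8-C5 at 1.98 Å (bond order 0.79), N2-H5 at 1.01 Å (0.89), C5-H5 at 2.16 Å (0.01). The point at 99% of that stretch is not the path's end: its energy stands 35.1 kcal/mol above the minimum at the product end of the path. The step has a reaction energy of -15.8 kcal/mol in electronic energy between the minima at the two ends of the path at B3LYP-D3(BJ)/def2-SVP in the gas phase.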